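Start at the reactant end of the path, where every bond stands exactly as drawn. Here is the whole step, with its atoms numbered: `N#CC[C:8]#[CH:5].C[S:6][OH:2]>>C[S@:6](/[CH:5]=[CH:8]/CC#N)=[O:2]`. What do you see on the left? C5 and C8 are the two carbons of a triple bond. C5 is the end carbon and keeps its own hydrogen, and C8 carries a methylene group that leads on to the cyano group. In the second molecule, S6 carries a methyl group and O2, and O2 carries H2. Now read the right side. C5 is bonded to S6, C8 is bonded to the former H2, O2 is bonded to S6 alone, now by a double bond, and C8-C5 is drawn as a double bond. The methyl group and the cyano group are drawn alike on both sides. Count the changes for yourself: C8-H2 and C5-S6 form, and O2-H2 breaks. The step drawn here, read from left to right, is a syn addition of a sulfenic acid to an alkyne over five centres, giving the vinyl sulfoxide. So three bonds are in play, with H2 passing from O2 to C8.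

Before any number, you need the ground rules. What follows is electronic energy at B3LYP-D3(BJ)/def2-SVP in the gas phase, with each barrier counted from the complex of the two partners, wherever nothing else is named. The charges are IAO charges and the bond orders are of Wiberg's kind, in the IAO basis.

Now fix your eye on H2, and on S6 and C5. The point at 50% of the stretch of the path in which the bonds change has an electronic energy at B3LYP-D3(BJ)/def2-SVP in the gas phase of 15.7 kcal/mol above the complex of the two partners, with 1.61 Å for C8-H2 (bond order 0.23), 2.38 Å for C5-S6 (0.37), 1.07 Å for O2-H2 (0.63). Where does the transition state lie? 53% of the stretch of the path in which the bonds change lies before the transition state. How high does it stand? The calculation gives a 15.8 kcal/mol barrier in electronic energy above the complex of the two partners at B3LYP-D3(BJ)/def2-SVP in the gas phase. Beside it stands an 18.2 kcal/mol barrier in electronic energy above the complex of the two partners at ωB97M-V/def2-TZVP//B3LYP-D3(BJ)/def2-SVP in the gas phase. How far have the three bonds come at the transition state? At the transition state the three forming and breaking bonds stand, on average, at 36% of their change in bond order; under 40% counts as early and over 60% as late, so it is early; the per cent of the stretch measures something else, the place on the way.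

Take the two bonds to H2. Do O2-H2 and C8-H2 change together or one after the other? Along the path O2-H2 and C8-H2 change together. And where does each reach its midpoint? O2-H2 is half changed at 57% of the stretch of the path in which the bonds change, and C8-H2 is half changed at 57% of that stretch. What about C5-S6, the bond that joins the two molecules? C5-S6 is half changed at 54% of that stretch. Which has come further at the transition state, C5-S6 or C8-H2? At the transition state, C5-S6 is further along than C8-H2. And C5-S6 against O2-H2? At the transition state, O2-H2 is less advanced than C5-S6.

Go on past the transition state and look again at C8-H2, C5-S6 and O2-H2. The point at 100% of the stretch of the path in which the bonds change has an electronic energy at B3LYP-D3(BJ)/def2-SVP in the gas phase of 12.6 kcal/mol below the complex of the two partners, with 1.10 Å for C8-H2 (bond order 0.86), 1.87 Å for C5-S6 (0.83), 1.89 Å for O2-H2 (0.06). The path goes on beyond the point at 100% of that stretch: the energy there is still 8.1 kcal/mol above the minimum at the product end of the path. In the calculation, the step comes to a -20.7 kcal/mol reaction energy in electronic energy between the minima at the two ends of the path at B3LYP-D3(BJ)/def2-SVP in the gas phase. Oxidised sulfur needs a larger basis than def2-SVP. With the geometries unchanged, a better level, ωB97M-V/def2-TZVP, gives this step a reaction energy of -29.1 kcal/mol.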